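In `COC(=O)[c:9]1o[cH:1][cH:5][cH:6]1.COC(=O)C[CH:3]=[O:8]>>COC(=O)C[C@H:3]1[C@@H:1]2O[C@@:9](C(=O)OC)([CH:6]=[CH:5]2)[O:8]1`, two bonds have to form, C1-C3 and C9-O8. The step drawn here, read from left to right, is a hetero-Diels-Alder reaction of a diene with a heterodienophile. The five-membered ring of the first molecule supplies C1 and C9, the two ring carbons bonded to the ring oxygen; C9 carries an ester group and C1 a hydrogen. The second molecule supplies the C3-O8 double bond, and C3 carries a methylene group with a further ester group. In the drawn product, C1-C5 and C6-C9 have dropped to single bonds, C5-C6 has risen to a double bond, and C3-O8 has dropped to a single bond. C1 and C9 remain linked through the original ring oxygen, and a new six-membered ring runs through C1, C5, C6, C9, O8 and C3, so the product is bicyclic.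

At the saddle point the reacting atoms form a ring of six atoms, and the transition state is endo. This saddle point and the minima on both sides were optimised at B3LYP-D3(BJ)/def2-SVP in the gas phase; every other level below is a single point on those geometries. How high is the barrier at the geometry's own level, what does the reaction energy come to, and how far do the numbers differ from level to level?

Unless something else is named, barriers are counted from the separated molecules and given in electronic energy, in the gas phase, at B3LYP-D3(BJ)/def2-SVP. For this step the calculation gives a barrier that comes to 23.4 kcal/mol in electronic energy above the separated molecules at B3LYP-D3(BJ)/def2-SVP in the gas phase. The step comes with a reaction energy of 9.5 kcal/mol in electronic energy between the separate, relaxed molecules of the two sides at B3LYP-D3(BJ)/def2-SVP in the gas phase.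

The first single point leaves the dispersion term out. This calculation yields a barrier that comes to 31.1 kcal/mol in electronic energy above the separated molecules at B3LYP/def2-SVP//B3LYP-D3(BJ)/def2-SVP in the gas phase. Beside it stands a reaction energy of 17.1 kcal/mol in electronic energy between the separate, relaxed molecules of the two sides at B3LYP/def2-SVP//B3LYP-D3(BJ)/def2-SVP in the gas phase. At B3LYP-D3(BJ)/def2-SVP, in electronic energy, the D3(BJ) dispersion term lowers the barrier, counted from the separated molecules, by 7.7 kcal/mol.

The next single point uses M06-2X/6-31G(d). It returns a barrier that comes to 22.5 kcal/mol in electronic energy above the separated molecules at M06-2X/6-31G(d)//B3LYP-D3(BJ)/def2-SVP in the gas phase. The reaction is then assigned a reaction energy of 1.4 kcal/mol in electronic energy between the separate, relaxed molecules of the two sides at M06-2X/6-31G(d)//B3LYP-D3(BJ)/def2-SVP in the gas phase. With B3LYP-D3(BJ)/def2-SVP as the reference, M06-2X/6-31G(d)//B3LYP-D3(BJ)/def2-SVP moves the barrier, counted from the separated molecules, by no more than 0.9 kcal/mol, in electronic energy in the gas phase: the two values count as about the same.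

What does the remaining single point, with ωB97X-D/def2-TZVP, give? The calculation arrives at a barrier that comes to 28.3 kcal/mol in electronic energy above the separated molecules at ωB97X-D/def2-TZVP//B3LYP-D3(BJ)/def2-SVP in the gas phase. With it goes a reaction energy of 9.1 kcal/mol in electronic energy between the separate, relaxed molecules of the two sides at ωB97X-D/def2-TZVP//B3LYP-D3(BJ)/def2-SVP in the gas phase. With B3LYP-D3(BJ)/def2-SVP as the reference, ωB97X-D/def2-TZVP//B3LYP-D3(BJ)/def2-SVP gives a barrier, counted from the separated molecules, that is 4.9 kcal/mol higher, in electronic energy in the gas phase.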